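`C=[CH:9][N:6](N)N[CH:1]=[O:7]`

The ring of atoms in which the bonds change has four members at the saddle point, N6, C1, O7 and C9, in the step `C=[CH:9][N:6](N)N[CH:1]=[O:7]>>C=[CH:9][O:7][C@@H:1]1N[N:6]1N`. The bonds that change in this step: a carbon-nitrogen bond forms, a carbon-oxygen bond forms, a carbon-nitrogen bond breaks and a carbon-oxygen double bond becomes a single bond; the members of its class, steps that start from one molecule, drawn from two public data sets and recomputed here, share this pattern. The class takes in which changing bonds share an atom and leaves out all else in a structure; in size the members go up to 9 non-hydrogen atoms. The reactant is an open chain of three nitrogen atoms. Its middle nitrogen, N6, carries an amino group, a vinyl group bound through C9, and the third nitrogen of the chain, which bears one hydrogen and a formyl group. C1 is the formyl carbon, with one hydrogen and a double bond to O7. C9 bears one hydrogen and a double bond to a terminal methylene carbon. Two bonds form in the step, N6-C1 and C9-O7. N6-C9 breaks, and C1-O7 drops to a single bond. The product has a new three-membered ring of C1, N6 and the nitrogen bonded to both. C1 now bears one hydrogen, the ether oxygen O7 and the two ring nitrogens, and is drawn as a stereocentre. N6 bears the amino group and its two ring bonds, and O7 links C1 to the vinyl group through C9. The two barriers are taken from the minimum at the reactant end of the path; one level serves throughout, B3LYP-D3(BJ)/def2-SVP in the gas phase, for geometries and harmonic frequencies too; in this class one molecule passes through the saddle point. At absolute zero the vibrations still hold energy, the zero-point energy; its change up to the saddle point corrects the electronic barrier. This step's barrier is 96.6 kcal/mol in electronic energy and 94.4 kcal/mol with zero-point energy: a correction of -2.2 kcal/mol. Over 104 counted steps of the class: a median correction of -1.8 kcal/mol, -3.2 kcal/mol to -0.8 kcal/mol for four in five; this step's correction lies inside that range. To estimate a further step of this class, take 1.8 kcal/mol off its electronic barrier and expect to be within 1.4 kcal/mol, as for at least four in five counted steps. Checked on this step itself: 94.8 kcal/mol from the rule, 94.4 kcal/mol from the calculation, a distance of 0.4 kcal/mol, inside the margin.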